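`FC(F)(F)c1cccc([C:3]#[N+:5][N-:7][C:1](C(F)(F)F)=[CH2:4])c1`

C3 carries a phenyl ring with a trifluoromethyl group on it and is drawn triple-bonded to N5, which holds a formal positive charge. The neighbouring N7 holds a formal negative charge and is joined to C1. C1 bears a second trifluoromethyl group and is double-bonded to C4, a methylene end. The reaction as drawn is `FC(F)(F)c1cccc([C:3]#[N+:5][N-:7][C:1](C(F)(F)F)=[CH2:4])c1>>FC(F)(F)c1cccc([C:3]2=[N:5][N:7]=[C:1](C(F)(F)F)[CH2:4]2)c1`. The step drawn here, read from left to right, is a 1,5-electrocyclisation of an N-vinyl nitrile imine. Reading the two sides against each other, C3-C4 forms between the carbon bearing the aryl ring and the methylene end. C1-C4 drops to a single bond, N7-C1 rises to a double bond, and C3-N5 drops to a double bond. The product `FC(F)(F)C1=NN=C(c2cccc(C(F)(F)F)c2)C1` holds a five-membered ring with two adjacent nitrogens.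

How high is the saddle point between these two structures? From which point on the reactant side is that height counted? How far does the number move with the level of theory, and how far with a solvent around the molecule? The setting, unless another is named: electronic energy, ωB97M-V/def2-TZVP//B3LYP-D3(BJ)/def2-SVP, the gas phase, with a barrier measured from the reactant at its lowest located minimum. For this step the calculation gives a barrier of 14.9 kcal/mol above the reactant at its lowest located minimum, in electronic energy at ωB97M-V/def2-TZVP//B3LYP-D3(BJ)/def2-SVP in the gas phase. A second starting point lies on the path itself, and the same saddle point there has a barrier of 15.5 kcal/mol above the minimum at the reactant end of the path, in electronic energy at ωB97M-V/def2-TZVP//B3LYP-D3(BJ)/def2-SVP in the gas phase.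

What becomes of the height when the structures stay as they are and the level of theory alone is changed? For this step, one set of structures, the saddle point and the minima on both sides as optimised at B3LYP-D3(BJ)/def2-SVP, gives a barrier in electronic energy above the reactant at its lowest located minimum in the gas phase of 19.7 kcal/mol at B3LYP-D3(BJ)/def2-SVP, 19.3 kcal/mol at M06-2X/6-31G(d), 17.4 kcal/mol at PBE0-D3(BJ)/def2-TZVP and 14.9 kcal/mol at ωB97M-V/def2-TZVP. Each value can also be read as a shift. With B3LYP-D3(BJ)/def2-SVP as the reference, M06-2X/6-31G(d)//B3LYP-D3(BJ)/def2-SVP moves the barrier, counted from the reactant at its lowest located minimum, by no more than 0.4 kcal/mol, in electronic energy in the gas phase: the two values count as about the same. In the same comparison, with B3LYP-D3(BJ)/def2-SVP as the reference, PBE0-D3(BJ)/def2-TZVP//B3LYP-D3(BJ)/def2-SVP gives a barrier, counted from the reactant at its lowest located minimum, that is 2.3 kcal/mol lower, in electronic energy in the gas phase.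

Solvent enters last, and each of two solvents comes with two models. For the first solvent, at B3LYP-D3(BJ)/def2-SVP, in electronic energy, a conductor-like polarizable continuum model of acetonitrile in place of the gas phase lowers the barrier, counted from the reactant at its lowest located minimum, by 1.8 kcal/mol, and at B3LYP-D3(BJ)/def2-SVP, in electronic energy, the SMD (solvation model based on density) continuum model of acetonitrile in place of the gas phase lowers the barrier, counted from the reactant at its lowest located minimum, by 1.7 kcal/mol. For the second solvent, at B3LYP-D3(BJ)/def2-SVP, in electronic energy, a conductor-like polarizable continuum model of toluene in place of the gas phase moves the barrier, counted from the reactant at its lowest located minimum, by 1.0 kcal/mol: the two values count as about the same. The other model of that solvent completes the set: at B3LYP-D3(BJ)/def2-SVP, in electronic energy, the SMD (solvation model based on density) continuum model of toluene in place of the gas phase moves the barrier, counted from the reactant at its lowest located minimum, by 0.3 kcal/mol: the two values count as about the same.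

What remains is the energy of the whole step, from one end of the path to the other. The step has a -37.3 kcal/mol reaction energy between the minima at the two ends of the path, in electronic energy at B3LYP-D3(BJ)/def2-SVP in the gas phase. The step has a -48.6 kcal/mol reaction energy between the minima at the two ends of the path, in electronic energy at ωB97M-V/def2-TZVP//B3LYP-D3(BJ)/def2-SVP in the gas phase.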